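`C[Si](C)(C)C[C:3]#[CH:7].C1CO[BH:5]O1`

Look at the left-hand side with me, one partner at a time. What sits on the two reacting carbons? They are C3 and C7, joined by a triple bond. C7 carries one hydrogen and nothing else. C3 carries a methylene group, and that methylene group is bonded to a silicon atom with three methyl groups on it. And the other partner? It is a five-membered ring of two carbons, two oxygens and one boron. That boron is B5: it stands between the two ring oxygens, and it carries H5.

Here is the step as drawn: `C[Si](C)(C)C[C:3]#[CH:7].C1CO[BH:5]O1>>C[Si](C)(C)C[C:3](=[CH2:7])[B:5]1OCCO1`

The step drawn here, read from left to right, is a hydroboration of an alkyne by a free monomeric borane, boron and hydrogen adding to one side over four centres.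

What can you read off the drawing? C3-B5 forms, C7-H5 forms and B5-H5 breaks, so two bonds form and one breaks. C3-C7 is drawn triple on the left and double on the right. B5 keeps both of its ring oxygens, and it sits on C3, the carbon with the methylene group. The former H5 sits on C7, which then holds two hydrogens.

Now for the numbers, and here is the convention for this class: unless the sentence names something else, read every energy as electronic energy at B3LYP-D3(BJ)/def2-SVP in the gas phase and every barrier as measured from the complex of the two partners. For the bonds, the bond orders are of Wiberg's kind, in the IAO basis. Along the path the bonds change in one stage.

Keep your eye on B5, H5, C3 and C7. What are the distances among them at our opening point? The point at 2% of the stretch of the path in which the bonds change has an electronic energy at B3LYP-D3(BJ)/def2-SVP in the gas phase of 19.2 kcal/mol above the complex of the two partners, with 2.43 Å for C3-B5 (bond order 0.12), 2.30 Å for C7-H5 (0.00), 1.20 Å for B5-H5 (0.92).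

Where does the transition state lie? 56% of the stretch of the path in which the bonds change lies before the transition state. And judged the other way? Judged by how far the bond changes have come at the transition state, 35% on average (under 40% early, over 60% late), the transition state is early; the per cent of the stretch says where it lies on the way, which is another measure.

How high is the climb? The transition state stands at a barrier of 35.3 kcal/mol in electronic energy above the complex of the two partners at B3LYP-D3(BJ)/def2-SVP in the gas phase. Recomputed, the same structure carries a barrier of 36.8 kcal/mol in electronic energy above the complex of the two partners at ωB97M-V/def2-TZVP//B3LYP-D3(BJ)/def2-SVP in the gas phase.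

Now follow H5, the atom that starts on B5 and is drawn on C7 at the right-hand side. What do you find for the three bonds on the far side of the transition state? The point at 75% of the stretch of the path in which the bonds change has an electronic energy at B3LYP-D3(BJ)/def2-SVP in the gas phase of 18.7 kcal/mol above the complex of the two partners, with 1.57 Å for C3-B5 (bond order 0.80), 1.18 Å for C7-H5 (0.67), 1.50 Å for B5-H5 (0.23).

From the point at 75% of that stretch the energy has 63.0 kcal/mol yet to fall to the minimum at the product end of the path. The step as a whole has a -44.3 kcal/mol reaction energy in electronic energy between the minima at the two ends of the path at B3LYP-D3(BJ)/def2-SVP in the gas phase.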